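Two groups stand close to the reacting atoms in `CS/[CH:7]=[CH:5]/[CH:6]=[CH2:4].O=C1C[C:1](=[CH2:9])C(=O)O1>>CS[C@@H:7]1[CH:5]=[CH:6][CH2:4][C@@:1]2(CC(=O)OC2=O)[CH2:9]1`. A methylthio group sits on C7, one end of the four-carbon diene, whose other end, C4, is a bare methylene. C1 lies in a five-membered cyclic anhydride, next to one carbonyl group and to the ring methylene, and it carries the exocyclic methylene C9. Bonds C4-C1 and C7-C9 form, so a six-membered ring closes. C6-C5 rises to a double bond. C4-C6 drops to a single bond, C5-C7 drops to a single bond, and C1-C9 drops to a single bond. The step drawn here, read from left to right, is a Diels-Alder reaction.

The forecaster reasoned that the sulfur lone pair would raise the diene's occupied frontier orbital and concentrate density at C4 and C7, though it was probably mistaken about C7, since that lone pair gives mainly to C4 and C5. It reasoned that the anhydride ring would drain electrons from the exocyclic alkene and leave C9 the more electron-poor end. The forecaster concluded that this polarity match would lower the barrier against an unsubstituted pair. It judged that the quaternary carbon arising at C1 would cost some energy and work against that gain. The forecaster expected the new carbon-carbon single bonds to make the step strongly exothermic. It reasoned that the quaternary centre, the spiro junction and the lost conjugation between alkene and carbonyl would make the release somewhat smaller.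

A first energy now needs its terms. Unless something else is named, an energy here is an electronic energy at ωB97M-V/def2-TZVP on geometries from B3LYP-D3(BJ)/def2-SVP in the gas phase, and a barrier is counted from the separated molecules. The calculation gives a barrier in electronic energy above the separated molecules at ωB97M-V/def2-TZVP//B3LYP-D3(BJ)/def2-SVP in the gas phase that comes to 16.5 kcal/mol. The blind forecast of 18.0 kcal/mol for the barrier in electronic energy above the separated molecules at ωB97M-V/def2-TZVP//B3LYP-D3(BJ)/def2-SVP in the gas phase came out 1.5 kcal/mol too high, which counts as a hit.

Where the count begins is a choice of its own. The minimum at the reactant end of the path offers a second starting point, and there the same saddle point has a barrier in electronic energy above the complex of the two partners at ωB97M-V/def2-TZVP//B3LYP-D3(BJ)/def2-SVP in the gas phase that comes to 23.6 kcal/mol. The two zeros can also be set side by side at the level of the geometries. Counted from the complex of the two partners the barrier in electronic energy at B3LYP-D3(BJ)/def2-SVP in the gas phase is 10.5 kcal/mol higher than counted from the separated molecules. The depth of the complex is no sharp number here: in a double-zeta basis close partners borrow each other's basis functions, and that lowers both the complex and the transition state by a few kcal/mol against the separated molecules.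

The method is the next thing to vary, with the geometries held fixed. On the geometries optimised at B3LYP-D3(BJ)/def2-SVP, the saddle point's and those of the minima on both sides, the barrier in electronic energy above the separated molecules in the gas phase comes to 9.9 kcal/mol at B3LYP-D3(BJ)/def2-SVP, 14.2 kcal/mol at B3LYP-D3(BJ)/def2-TZVP, 11.3 kcal/mol at PBE0-D3(BJ)/def2-TZVP, 15.8 kcal/mol at ωB97X-D/6-311+G(d,p) and 16.5 kcal/mol at ωB97M-V/def2-TZVP. Taking the shifts singly, set against B3LYP-D3(BJ)/def2-SVP, B3LYP-D3(BJ)/def2-TZVP//B3LYP-D3(BJ)/def2-SVP raises the barrier, counted from the separated molecules, by 4.3 kcal/mol, both in electronic energy in the gas phase. Next, set against B3LYP-D3(BJ)/def2-SVP, PBE0-D3(BJ)/def2-TZVP//B3LYP-D3(BJ)/def2-SVP raises the barrier, counted from the separated molecules, by 1.4 kcal/mol, both in electronic energy in the gas phase. Finally, set against B3LYP-D3(BJ)/def2-SVP, ωB97X-D/6-311+G(d,p)//B3LYP-D3(BJ)/def2-SVP raises the barrier, counted from the separated molecules, by 5.9 kcal/mol, both in electronic energy in the gas phase.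

The continuum models come last. Going from the gas phase to a conductor-like polarizable continuum model of acetonitrile at B3LYP-D3(BJ)/def2-SVP, in electronic energy, moves the barrier, counted from the separated molecules, by 0.2 kcal/mol, which counts as about the same, and going from the gas phase to the SMD (solvation model based on density) continuum model of acetonitrile at B3LYP-D3(BJ)/def2-SVP, in electronic energy, moves the barrier, counted from the separated molecules, by 0.1 kcal/mol, which counts as about the same. Likewise, going from the gas phase to a conductor-like polarizable continuum model of toluene at B3LYP-D3(BJ)/def2-SVP, in electronic energy, moves the barrier, counted from the separated molecules, by 0.1 kcal/mol, which counts as about the same, and going from the gas phase to the SMD (solvation model based on density) continuum model of toluene at B3LYP-D3(BJ)/def2-SVP, in electronic energy, moves the barrier, counted from the separated molecules, by 0.2 kcal/mol, which counts as about the same.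

The step leads to the cycloadduct. The path ends with a reaction energy in electronic energy between the minima at the two ends of the path at ωB97M-V/def2-TZVP//B3LYP-D3(BJ)/def2-SVP in the gas phase that comes to -32.6 kcal/mol. The calculation also has a reaction energy in electronic energy between the minima at the two ends of the path at B3LYP-D3(BJ)/def2-SVP in the gas phase that comes to -27.7 kcal/mol. The two sides show a reaction energy in electronic energy between the separate, relaxed molecules of the two sides at ωB97M-V/def2-TZVP//B3LYP-D3(BJ)/def2-SVP in the gas phase that comes to -46.3 kcal/mol. The blind forecast of -38.0 kcal/mol for the reaction energy in electronic energy between the separate, relaxed molecules of the two sides at ωB97M-V/def2-TZVP//B3LYP-D3(BJ)/def2-SVP in the gas phase came out 8.3 kcal/mol too high.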